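`FC(F)[N+:1]([BH3-:6])=[CH2:4]`

Start with what sits on the reacting atoms: N1 carries a difluoromethyl group, B6 is bound to N1, and C4, a methylene end, is bound to N1 as well: `FC(F)[N+:1]([BH3-:6])=[CH2:4]>>FC(F)[N:1]([BH2:6])[CH3:4]`. As drawn, from left to right, this step is a hydride shift from boron to carbon in the Lewis adduct of a borane and an imine. The step starts from the Lewis adduct of the borane and the imine, and the B-N bond stays; the saddle point and the path are computed here for that adduct alone, in the gas phase. What does the reactant look like in detail? C4 is joined to N1 by a double bond, N1 bears a formal positive charge, and B6, with three hydrogens including H6, bears a formal negative charge. And what do you see in the product? N1 and B6 are neutral, B6 holds two hydrogens, and C4 is a methyl carbon with the former H6 as its third hydrogen. Which bonds change? B6-H6 breaks, H6-C4 forms, and C4-N1 drops to a single bond. One level serves throughout, B3LYP-D3(BJ)/def2-SVP, and the energies are electronic; the structures are the gas-phase ones throughout, and a solvent model is laid on them in single-point calculations; barriers are heights above the reactant at its lowest located minimum. From the gas phase to a conductor-like polarizable continuum model of toluene this step's barrier goes from 24.3 kcal/mol to 25.5 kcal/mol; the shift with the change of medium is +1.2 kcal/mol. Taking the 108 counted steps of the class together, a median shift of +1.4 kcal/mol is found, and a span of +1.0 kcal/mol to +1.8 kcal/mol for eight of ten; this step belongs to those counted and lies within that span. Where a further step of this class comes in, the class's rule gives that step's barrier in the conductor-like model of toluene as the one in the gas phase plus 1.4 kcal/mol; the margin that goes with the estimate is 0.4 kcal/mol, the farthest that the span runs from its median; no error of a continuum model is in that margin, only the spread of the shift. This step's barrier by the rule is 24.3 kcal/mol plus 1.4 kcal/mol, which is 25.7 kcal/mol; computed in the conductor-like model of toluene, the barrier is 25.5 kcal/mol, so that 0.2 kcal/mol lies between the two, inside the margin; without the 1.4 kcal/mol of the rule the gap is 1.2 kcal/mol.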